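Look at `C[CH2:9][C:6](=O)/[C:3](N)=[CH:7]/N` and at what it is to become, `C[CH2:9][CH:7](N)[C:3](N)=[C:6]=O`, and put yourself in the place of somebody who has only these two drawings. The forecaster thought at once of an ethyl group walking along a backbone of three carbon atoms. What can you read off the drawings yourself? C9 is the methylene carbon of the ethyl group. C9-C6 breaks at the carbonyl carbon, and C9-C7 forms at the carbon that bears one hydrogen and an amino group. C3 stands between C6 and C7, so the reacting atoms C9, C6, C3 and C7 close a ring of four atoms at the saddle point.

How costly should that be? The forecaster reasoned that a saturated migrating carbon would have neither a lone pair nor a pi bond to support a bridged arrangement. It reasoned that both partial bonds to C9 would be long and weak, and that the orbital overlap would be poor. The forecaster argued that the amino group on C7, conjugated with the carbonyl group, would lower the starting compound, and that the ketene would give this conjugation up. From this it expected a very costly climb. And the look of the saddle point? The forecaster expected a late one, since it thought the step would cost energy overall. It expected the breaking bond to be stretched further than the forming one, with the forming bond still clearly partial.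

Now to the calculation, geometry first. In the optimised starting structure you find a C9-C6 distance of 1.52 Å at the reactant end of the path. At the saddle point the same pair of atoms shows a C9-C6 distance of 2.12 Å at the transition state. On this breaking bond, the forecast of 2.25 Å for C9-C6 was 0.13 Å too long, which counts as a hit. What about the new bond? The optimised saddle point has a C9-C7 distance of 2.22 Å, and the bond ends with a C9-C7 distance of 1.54 Å at the product end of the path. The blind forecast of 2.05 Å for C9-C7 at the transition state was 0.17 Å too short. The guess that the breaking bond would be stretched further than the forming one does not hold: the forming bond is the longer at the saddle point.

How far have the two bonds come by then? A convention is needed here: by bond order is meant the Wiberg bond order in the IAO basis, by charge the IAO charge, at B3LYP-D3(BJ)/def2-SVP. For the forming bond, C9-C7 has made 37% of its change in bond order at the transition state, and for the breaking bond, C9-C6 has made 61% of its change in bond order. You can also take the two as a pair: on average the two forming and breaking bonds stand at 49% of their change in bond order. As to where the saddle point lies on the path, the blind forecast that the transition state would be late does not hold: the transition state is central.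

That leaves the height of the climb, and you need to know how the energies are counted: the level is ωB97M-V/def2-TZVP//B3LYP-D3(BJ)/def2-SVP in the gas phase and the energies are given in electronic energy, unless something else is named; a barrier is counted from the minimum at the reactant end of the path. The computed path leads over a barrier in electronic energy above the minimum at the reactant end of the path at ωB97M-V/def2-TZVP//B3LYP-D3(BJ)/def2-SVP in the gas phase that comes to 79.2 kcal/mol. For this height, the blind forecast of 62.0 kcal/mol for the barrier in electronic energy above the minimum at the reactant end of the path at ωB97M-V/def2-TZVP//B3LYP-D3(BJ)/def2-SVP in the gas phase was 17.2 kcal/mol too low.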